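The drawn step `C[C:7](c1ccccc1)=[N+:4]=[N-:9].c1coc([C:3]#[CH:6])n1>>C[C@@:7]1(c2ccccc2)[N:4]=[N:9][C:3](c2ncco2)=[CH:6]1` places a methyl group and a phenyl ring on C7, the carbon of the diazo group. N4 stands next to C7, and N9 is the terminal nitrogen of that group. The alkyne carbon C3 bears an oxazole ring, joined through the ring carbon between oxygen and nitrogen, and the terminal alkyne carbon C6 bears one hydrogen.

The step drawn here, read from left to right, is a 1,3-dipolar cycloaddition of a diazo compound to an alkyne.

Partner A is `C[C:7](=[N+:4]=[N-:9])c1ccccc1`, which bears N4, C7 and N9, and partner B is `[CH:6]#[C:3]c1ncco1`, which bears C3 and C6. Two bonds form, C7-C6 and N9-C3, and a five-membered ring closes that holds C7, N4, N9, C3 and C6. In the product, C7-N4 is drawn as a single bond, and C6-C3 and N4-N9 are drawn as double bonds.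

The forecaster reasoned that the methyl and phenyl groups feed electron density into C7 and that this makes C7 the nucleophilic end of the dipole. The forecaster judged that the oxazole ring polarizes the triple bond and that C6 is the more electrophilic alkyne carbon. From the structures, C7 should reach toward C6 first, and N9-C3 should lag. The forecaster expected a weakly nucleophilic N9 to delay that bond. C7-C6 was therefore expected to be further along than N9-C3 at the transition state, and its distance was expected to be the shorter of the two. For the barrier, the forecaster reasoned that diazo compounds are reactive and that the oxazole ring lowers the acceptor orbital of the alkyne. It reasoned that a terminal alkyne is a weaker partner than an activated alkene and that C7 would pay a price as it pyramidalizes. The forecaster judged from this balance what the free-energy barrier above the complex should be.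

The optimised saddle point has a single imaginary frequency of 435i cm-1 and C7-C6 at 2.16 Å and N9-C3 at 2.40 Å at the transition state. The forecast of 2.25 Å for C7-C6 came out 0.09 Å too long, which counts as a hit. The forecast of 2.55 Å for N9-C3 came out 0.15 Å too long, which counts as a hit. The path then closes the ring, with a C7-C6 distance of 1.50 Å at the product end of the path and an N9-C3 distance of 1.44 Å.

Bond orders are Wiberg bond orders in the IAO basis and charges are IAO charges, at B3LYP-D3(BJ)/def2-SVP. How far has each forming bond come at the saddle point? The calculation finds a C7-C6 bond order of 0.33 at the transition state and an N9-C3 bond order of 0.21. C7-C6 has covered 33% of the way to its product bond order, and N9-C3 has covered 20% of the way to its product bond order. The remaining reacting framework carries a C7-N4 bond order of 1.22, a C6-C3 bond order of 2.48 and an N4-N9 bond order of 2.31. Along the path C7-C6 changes before N9-C3. The blind forecast that C7-C6 would be further along than N9-C3 at the transition state has the numbers leaning for it: they put C7-C6 ahead, though not by enough on every measure for a firm call. The path runs in one stage, and the transition state is early.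

Which partner gives electrons? Partner A has given up 0.16 e of charge at the transition state, and partner B has taken up 0.16 e of charge at the transition state. Among the frontier orbitals, the gap from the HOMO of partner A to the LUMO of partner B at B3LYP-D3(BJ)/def2-SVP, 4.1 eV, is smaller than the gap from the HOMO of partner B to the LUMO of partner A at B3LYP-D3(BJ)/def2-SVP, 5.3 eV.

Now the energies. The level is B3LYP-D3(BJ)/def2-TZVP//B3LYP-D3(BJ)/def2-SVP in the gas phase, the energies are given in free energy (harmonic, 1 M) and a barrier is counted from the complex of the two partners, unless something else is named. The climb to the saddle point comes out as a 19.7 kcal/mol barrier at B3LYP-D3(BJ)/def2-TZVP//B3LYP-D3(BJ)/def2-SVP in the gas phase, in free energy (harmonic, 1 M), above the complex of the two partners. The blind forecast of 24.0 kcal/mol for the barrier in free energy (harmonic, 1 M) above the complex of the two partners at B3LYP-D3(BJ)/def2-TZVP//B3LYP-D3(BJ)/def2-SVP in the gas phase came out 4.3 kcal/mol too high.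

What does it take to bend each partner into shape? The 16.4 kcal/mol of electronic energy to distort partner A, the 8.7 kcal/mol of electronic energy to distort partner B and the electronic interaction energy of -15.5 kcal/mol between them add up to the barrier of 9.6 kcal/mol in electronic energy above the separated molecules at B3LYP-D3(BJ)/def2-SVP in the gas phase.

Where does the step end? The path closes with a -32.6 kcal/mol reaction energy at B3LYP-D3(BJ)/def2-TZVP//B3LYP-D3(BJ)/def2-SVP in the gas phase, in free energy (harmonic, 1 M), between the minima at the two ends of the path. For steps of this kind the more reliable ωB97M-V/def2-TZVP puts the reaction energy about 8 kcal/mol lower than B3LYP-D3(BJ)/def2-TZVP does, which would make it about -41 kcal/mol in free energy for this step.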